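For the step `CC(C)(C(=O)C(F)(F)F)[C:3]#[CH:7].C[S:9][OH:4]>>CC(C)(C(=O)C(F)(F)F)/[CH:3]=[CH:7]/[S@@:9](C)=[O:4]`, how far has each bond come at the transition state, which partner gives up electrons, and how high is the barrier?

As drawn, from left to right, this step is a syn addition of a sulfenic acid to an alkyne over five centres, giving the vinyl sulfoxide.

Partner A is `[CH:7]#[C:3]C(C)(C)C(=O)C(F)(F)F`, which bears C3 and C7, and partner B is `C[S:9][OH:4]`, which bears O4, H4 and S9. C3 is the inner alkyne carbon and carries a quaternary carbon with two methyl groups and a ketone carbonyl, which in turn bears the trifluoromethyl group. C7 is the terminal alkyne carbon and keeps its own hydrogen. In partner B, a methyl group sits on S9, and O4 holds H4. Reading the two sides of the drawing, C3-H4 forms, C7-S9 forms and O4-H4 breaks, while the triple bond C3-C7 becomes a double bond and the single bond O4-S9 becomes a double bond.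

Do these changes come apart into separate stages? The path runs in one stage, and along the path O4-H4 and C3-H4 change together. The optimised saddle point, with a single imaginary frequency of 517i cm-1, has 1.52 Å for C3-H4 and 2.31 Å for C7-S9 and 1.12 Å for O4-H4 at the transition state. The ends of the path have an O4-H4 distance of 0.97 Å at the reactant end of the path, a C3-H4 distance of 1.10 Å at the product end of the path and a C7-S9 distance of 1.81 Å.

Where does this structure lie between the two ends? For this question, the bond orders are of Wiberg's kind, in the IAO basis and the charges are IAO charges, at B3LYP-D3(BJ)/def2-SVP. C7-S9 stands at 49% of its change in bond order at the transition state, while C3-H4 stands at 32% of its change in bond order. O4-H4 stands at 32% of its change in bond order, and at the transition state, O4-H4 and C3-H4 are about equally far along. The three forming and breaking bonds have made 38% of their change in bond order on average at the transition state, and this is an early transition state.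

Which partner gives up electrons? Partner B has given up 0.23 e of charge at the transition state, and partner A has taken up 0.23 e of charge at the transition state. The charge on the sulfur goes from 0.32 e on S9 at the reactant end of the path to 0.66 e on S9 at the transition state. At the inner alkyne carbon, the computed charge goes from -0.04 e on C3 at the reactant end of the path to -0.19 e on C3 at the transition state. Which pairing of frontier orbitals stands closer? The gap from the HOMO of partner A to the LUMO of partner B at B3LYP-D3(BJ)/def2-SVP, 7.5 eV, is larger than the gap from the HOMO of partner B to the LUMO of partner A at B3LYP-D3(BJ)/def2-SVP, 4.2 eV.

Now the energies: here the level is ωB97M-V/def2-TZVP//B3LYP-D3(BJ)/def2-SVP in the gas phase, energies are told in electronic energy and a barrier is measured from the complex of the two partners, save where something else is named. What does it cost to bend each partner into shape? The electronic distortion energy of partner B at B3LYP-D3(BJ)/def2-SVP in the gas phase, 13.6 kcal/mol, is smaller than that of partner A, 19.2 kcal/mol. What does the contact between the bent partners return? The 19.2 kcal/mol of electronic energy to distort partner A, the 13.6 kcal/mol of electronic energy to distort partner B and the electronic interaction energy of -26.4 kcal/mol between them add up to the barrier of 6.4 kcal/mol in electronic energy above the separated molecules at B3LYP-D3(BJ)/def2-SVP in the gas phase.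

How high is the step from the complex? The calculation arrives at a barrier that comes to 18.5 kcal/mol in electronic energy above the complex of the two partners at ωB97M-V/def2-TZVP//B3LYP-D3(BJ)/def2-SVP in the gas phase. Where does the step end? The path closes with a reaction energy of -26.1 kcal/mol in electronic energy between the minima at the two ends of the path at ωB97M-V/def2-TZVP//B3LYP-D3(BJ)/def2-SVP in the gas phase.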